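On seeing the two structures, the forecaster thought of a hydrogen hopping between neighbours in a five-membered ring. The reactant is `Cc1cc[nH]c1`, the product `CC1=[C-][NH2+]C=C1`, and the labelled reaction is `Cc1cc[nH:7][cH:5]1>>CC1=[C-:5][NH2+:7]C=C1`. What can be read off the drawings alone? C5 bears H5 and is joined to N7, which already carries one hydrogen. In the product the former H5 stands on N7. The bond C5-H5 breaks and the bond N7-H5 forms. The product is drawn with a negative formal charge on C5 and a positive one on N7. H5, C5 and N7 make up a ring of three atoms at the crossing.

What would have to be known in order to guess the height of the crossing? The forecaster reasoned that the product would pay for a broken ring delocalisation and for opposite charges on adjacent atoms. It reasoned that the methyl group could soften this only marginally. The forecaster pictured H5 passing through a bridging position over the carbon-nitrogen bond, and it thought that the overlap there should be poor. It argued that the lone pair on nitrogen would already be engaged in the pi system. The forecaster held that shifts between adjacent atoms should be among the costliest hydrogen motions within one molecule, which is mistaken as a general rule since such shifts are often very easy in carbocations and carbenes, and it expected the cost of the product to come on top.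

Where on the way would the crossing lie? The forecaster reasoned that a product lying high above the reactant should give a transition state that looks like the product. It expected the breaking bond to be well stretched and the forming bond to be fairly short already. The forecaster guessed that H5 would sit closer to nitrogen than to carbon.

Now the calculation. How many stages are there to ask about? According to the calculation, the path has a single stage. Where does H5 stand at the saddle point? The calculation gives 1.16 Å for N7-H5 and 1.43 Å for C5-H5 at the transition state. For reference, the calculated path starts with a C5-H5 distance of 1.09 Å at the reactant end of the path and closes with an N7-H5 distance of 1.03 Å at the product end of the path.

Distances alone do not say how much bonding is left, so bond orders have to be asked for, and their meaning comes with them: bond orders are Wiberg bond orders in the IAO basis and charges are IAO charges, at B3LYP-D3(BJ)/def2-SVP. The calculation finds an N7-H5 bond order of 0.54 at the transition state and a C5-H5 bond order of 0.33. Expressed as progress, N7-H5 has made 61% of its change in bond order, and C5-H5 has made 66% of its change in bond order. On the relation of the two, at the transition state, C5-H5 and N7-H5 are about equally far along. The ring bond between the two atoms shows a C5-N7 bond order of 0.92 at the transition state.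

Where does the charge go? At the start the calculation puts a charge of -0.12 e on C5 at the reactant end of the path and a charge of 0.14 e on H5. At the saddle point it puts a charge of -0.34 e on C5 at the transition state and a charge of 0.28 e on H5.

What remains is the energy, and a convention is needed for it: barriers are counted from the minimum at the reactant end of the path; unless something else is named they are given in electronic energy, in the gas phase, at ωB97M-V/def2-TZVP//B3LYP-D3(BJ)/def2-SVP. The calculation gives an 88.2 kcal/mol barrier in electronic energy above the minimum at the reactant end of the path at ωB97M-V/def2-TZVP//B3LYP-D3(BJ)/def2-SVP in the gas phase. How does the choice of functional bear on this number? By the calculation, the same saddle point gives a barrier in electronic energy above the minimum at the reactant end of the path in the gas phase of 91.6 kcal/mol at B3LYP-D3(BJ)/def2-SVP, 89.3 kcal/mol at M06-2X/def2-TZVP and 88.2 kcal/mol at ωB97M-V/def2-TZVP. For the whole step the calculation gives a reaction energy of 75.7 kcal/mol in electronic energy between the minima at the two ends of the path at ωB97M-V/def2-TZVP//B3LYP-D3(BJ)/def2-SVP in the gas phase.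

The guesses can now be taken one at a time. On the place of the crossing: the blind forecast that the transition state would be late holds: this is a late transition state. On the forming bond: the blind forecast of 1.27 Å for N7-H5 at the transition state came out 0.11 Å too long, which counts as a hit. On the breaking bond: the forecast of 1.38 Å for C5-H5 came out 0.05 Å too short, which counts as a hit. On the height: the blind forecast of 78.0 kcal/mol for the barrier in electronic energy above the minimum at the reactant end of the path at ωB97M-V/def2-TZVP//B3LYP-D3(BJ)/def2-SVP in the gas phase came out 10.2 kcal/mol too low.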